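`O=[C:9]=[C:1](F)F.FC(F)(F)[C:8]#[CH:5]>>O=[C:9]1[C:1](F)(F)[C:8](C(F)(F)F)=[CH:5]1`

`O=[C:9]=[C:1](OC(F)(F)F)OC(F)(F)F.FC(F)(F)[C:8]#[CH:5]>>O=[C:9]1[C:1](OC(F)(F)F)(OC(F)(F)F)[C:8](C(F)(F)F)=[CH:5]1`

The two reactions drawn here belong to one class: read from left to right, each is a [2+2] cycloaddition of a ketene with an alkyne to a cyclobutenone.

The fluoro member and the trifluoromethoxy member start from the same terminal alkyne: C5 carries a hydrogen and C8 carries a trifluoromethyl group. The partner in each is a ketene, in which C9 is the carbonyl carbon and C1 is the outer carbon, bearing two identical groups.

The bond work on the drawing is the same for both. Two new carbon-carbon bonds form: C1-C8 joins the outer ketene carbon to the alkyne carbon with the trifluoromethyl group, and C9-C5 joins the carbonyl carbon to the alkyne carbon with the hydrogen. No bond breaks as drawn. C1-C9 drops to a single bond, and C5-C8, a triple bond in the alkyne, stands as a double bond in the product.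

The change between the two members is the pair of groups on C1. In the fluoro member, C1 carries two fluorine atoms. In the trifluoromethoxy member, it carries two trifluoromethoxy groups, each bonded through its oxygen. Either way, the groups sit directly on a reacting atom, one that gains a bond.

Each product is a cyclobutenone, a four-membered carbon ring with a ketone and a double bond in it. Around the ring run C9, C1, C8 and C5. C1 bears the two groups of its member, C8 bears the trifluoromethyl group, and C5 bears the hydrogen.

Both media use one set of geometries, optimised in the gas phase; gaps of 1.0 kcal/mol or less are left uncalled; the zero of both barriers is the separated molecules; every barrier below is an electronic energy at B3LYP-D3(BJ)/def2-SVP.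

In the gas phase the barrier is 8.3 kcal/mol for the fluoro member and 14.9 kcal/mol for the trifluoromethoxy member, a gap of 6.6 kcal/mol with the fluoro member as the lower.

In a conductor-like polarizable continuum model of toluene the calculation gives 8.0 kcal/mol for the fluoro member and 14.2 kcal/mol for the trifluoromethoxy member; the gap is 6.2 kcal/mol, and the lower barrier is the fluoro member's.

With the change of medium the fluoro member's barrier moves by -0.3 kcal/mol and the trifluoromethoxy member's by -0.7 kcal/mol; with its sign, as the trifluoromethoxy member's barrier less the fluoro member's, the gap reads +6.6 kcal/mol and then +6.2 kcal/mol: a move of 0.4 kcal/mol.

Over 66 counted pairs, made of 59 reactions of this class, the same change of medium moves a barrier by 0.8 kcal/mol in the median and a pair's gap by 0.3 kcal/mol, sizes without sign; eight of ten gaps move by 0.8 kcal/mol or less; 57 of the pairs have a gap that is called in the gas phase: in the conductor-like model of toluene the order is kept in 56 of these, turned round in none and too close to call in 1; this pair is one of those counted.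

When a further pair of the class is taken up, the gap in the gas phase carries over to the conductor-like model of toluene as it is, within 0.8 kcal/mol in eight cases of ten; a single barrier is another matter: its median move, 0.8 kcal/mol, is at least twice the gap's, 0.3 kcal/mol; none of these numbers says how accurate the continuum model is.

The gap of this pair moves by 0.4 kcal/mol, which lies within the 0.8 kcal/mol that covers eight cases of ten; and the order stands: the lower barrier is the fluoro member's in the gas phase and in the conductor-like model of toluene.

How often such an estimate holds was counted on some computed cases of the class; for further cases it may hold less often.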